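In `[CH2:11]=[CH:13][CH2:4][O:1][c:5]1[cH:2][cH:7][cH:6][cH:12][c:3]1COC` an allyl group hangs on the ether oxygen O1, which is bonded to the ring carbon C5. On one side of C5 stands C3, which carries a methoxymethyl group; on the other side stands C2, which carries only a hydrogen. The allyl chain runs from O1 through the methylene C4 and the carbon C13 to the terminal methylene C11. The product `[CH2:4]=[CH:13][CH2:11][C@@H:2]1[CH:7]=[CH:6][CH:12]=[C:3](COC)[C:5]1=[O:1]` has the allyl chain on C2, attached through C11, and a carbonyl group at C5. Reading one structure against the other, C2-C11 forms and O1-C4 breaks. C5-O1 rises to a double bond, C4-C13 rises to a double bond, and C13-C11 drops to a single bond. The six atoms O1, C4, C13, C11, C2 and C5 carry this exchange. C2 becomes a saturated carbon with four different neighbours, so the benzene ring of the reactant is left as a cyclohexadienone. At the saddle point, six of the ten labelled atoms form a ring, in a chair shape, and a changing bond lies outside that ring. The saddle point and the minima on both sides were optimised at B3LYP-D3(BJ)/def2-SVP, and every other level is a single point on those geometries. How high is the barrier of this step, and how does the number differ from one level to another? What does the product cost against the reactant? For what comes next, energies are given in electronic energy at B3LYP-D3(BJ)/def2-SVP in the gas phase, unless something else is named, and a barrier is counted from the reactant at its lowest located minimum. For the climb to the saddle point, on the geometries optimised at B3LYP-D3(BJ)/def2-SVP, the saddle point's and those of the minima on both sides, the barrier in electronic energy above the reactant at its lowest located minimum in the gas phase comes to 33.4 kcal/mol at B3LYP-D3(BJ)/def2-SVP, 30.8 kcal/mol at B3LYP-D3(BJ)/6-31G(d), 39.5 kcal/mol at M06-2X/6-311+G(d,p), 36.7 kcal/mol at PBE0-D3(BJ)/def2-SVP, 35.2 kcal/mol at PBE0-D3(BJ)/def2-TZVP and 39.8 kcal/mol at ωB97M-V/def2-TZVP.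

The reaction energies form a second series. At the geometry's own level the computed value is an 8.9 kcal/mol reaction energy in electronic energy between the separate, relaxed molecules of the two sides at B3LYP-D3(BJ)/def2-SVP in the gas phase. The same functional in the other basis set yields a 7.9 kcal/mol reaction energy in electronic energy between the separate, relaxed molecules of the two sides at B3LYP-D3(BJ)/6-31G(d)//B3LYP-D3(BJ)/def2-SVP in the gas phase. Next stands a 9.2 kcal/mol reaction energy in electronic energy between the separate, relaxed molecules of the two sides at M06-2X/6-311+G(d,p)//B3LYP-D3(BJ)/def2-SVP in the gas phase. The two levels of the following functional return an 8.5 kcal/mol reaction energy in electronic energy between the separate, relaxed molecules of the two sides at PBE0-D3(BJ)/def2-SVP//B3LYP-D3(BJ)/def2-SVP in the gas phase and a 7.9 kcal/mol reaction energy in electronic energy between the separate, relaxed molecules of the two sides at PBE0-D3(BJ)/def2-TZVP//B3LYP-D3(BJ)/def2-SVP in the gas phase. The series closes with a 7.7 kcal/mol reaction energy in electronic energy between the separate, relaxed molecules of the two sides at ωB97M-V/def2-TZVP//B3LYP-D3(BJ)/def2-SVP in the gas phase.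

The shifts of the barrier against the geometry's own level come in the same order. In electronic energy in the gas phase, the change from B3LYP-D3(BJ)/def2-SVP to B3LYP-D3(BJ)/6-31G(d)//B3LYP-D3(BJ)/def2-SVP lowers the barrier, counted from the reactant at its lowest located minimum, by 2.5 kcal/mol. In electronic energy in the gas phase, the change from B3LYP-D3(BJ)/def2-SVP to M06-2X/6-311+G(d,p)//B3LYP-D3(BJ)/def2-SVP raises the barrier, counted from the reactant at its lowest located minimum, by 6.1 kcal/mol. In electronic energy in the gas phase, the change from B3LYP-D3(BJ)/def2-SVP to PBE0-D3(BJ)/def2-SVP//B3LYP-D3(BJ)/def2-SVP raises the barrier, counted from the reactant at its lowest located minimum, by 3.3 kcal/mol. In electronic energy in the gas phase, the change from B3LYP-D3(BJ)/def2-SVP to PBE0-D3(BJ)/def2-TZVP//B3LYP-D3(BJ)/def2-SVP raises the barrier, counted from the reactant at its lowest located minimum, by 1.9 kcal/mol. In electronic energy in the gas phase, the change from B3LYP-D3(BJ)/def2-SVP to ωB97M-V/def2-TZVP//B3LYP-D3(BJ)/def2-SVP raises the barrier, counted from the reactant at its lowest located minimum, by 6.4 kcal/mol.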